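`O=[C:5]1[CH:3]=[C:4](c2ccc(C(F)(F)F)cc2)[C@H:1]1Cl`

C5-C1 breaks, and no bond forms between atoms that were apart in the reactant; the other three changes on the carbon skeleton are changes of order. C5-C3 rises to a double bond, C4-C1 rises to a double bond, and C3-C4 drops to a single bond. With labels on the reacting atoms, the step reads `O=[C:5]1[CH:3]=[C:4](c2ccc(C(F)(F)F)cc2)[C@H:1]1Cl>>O=[C:5]=[CH:3]/[C:4](c1ccc(C(F)(F)F)cc1)=[CH:1]/Cl`.

The reactant `O=C1C=C(c2ccc(C(F)(F)F)cc2)[C@H]1Cl` is a four-membered ring made of carbon atoms alone, with a ketone group and one ring double bond. Its labelled form is `O=[C:5]1[CH:3]=[C:4](c2ccc(C(F)(F)F)cc2)[C@H:1]1Cl`. Going round the ring, C5 is the carbonyl carbon and carries the oxygen. C3 is its neighbour on one side and bears one hydrogen. C4 bears the aryl group, a phenyl ring with a trifluoromethyl group para to the carbon attached to C4. C1 bears one hydrogen and one chlorine, joins C4 and closes the ring onto C5. C1 is also the one stereocentre drawn in the reactant.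

The product `O=[C:5]=[CH:3]/[C:4](=[CH:1]/Cl)c1ccc(C(F)(F)F)cc1` is an isomer of the reactant and has no ring apart from the phenyl ring. Its four labelled carbons form an open chain in the order C5, C3, C4, C1. The oxygen stays on C5, which now stands at one end of the chain as the central atom of a cumulated unit, double bonded to oxygen on one side and to C3 on the other. The hydrogen stays on C3. The aryl group stays on C4, with the trifluoromethyl group still para on its phenyl ring. Hydrogen and chlorine stay on C1, now the other end of the chain and a trigonal alkene carbon. As drawn, the chlorine and the aryl group stand cis across the C4-C1 double bond of the product.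

A card of this reaction's class is counted over 45 reactions that we have computed ourselves, each with a path that joins its two ends; each is, as drawn, an electrocyclic ring opening of a cyclobutenone to a vinylketene; all of them are computed here along the path that forms the new stereogenic double bond in the (Z) form, start from a cyclobutenone with a group at position 4, and have an aryl or hetaryl group as their varied group. Energies are electronic energies at ωB97M-V/def2-TZVP//B3LYP-D3(BJ)/def2-SVP in the gas phase; a barrier counts from the minimum at the reactant end of the path. From 21.7 kcal/mol to 32.7 kcal/mol run the middle eight tenths of the card's barriers; the median of all is 26.0 kcal/mol. With each member left out in turn, the median of the others misses its barrier by 3.2 kcal/mol on the mean and comes within two kcal/mol for 42% of them. For this reaction the estimate, the median of the other members, is 25.9 kcal/mol. The calculation gives a barrier of 26.0 kcal/mol. That lies inside the span of the card's middle eight tenths. The estimate missed by 0.1 kcal/mol, too low; that is smaller than the card's mean error of 3.2 kcal/mol. At the saddle point, C5-C1 measures 2.09 Å to 2.17 Å in eight of ten of the card's reactions, 2.13 Å by the card's estimate and 2.11 Å in the calculation. The saddle point is central, judged by how far the bond changes have come.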